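In `C=[C:2](C/[CH:5]=[N:3]/C)[CH2:7][NH2:4]>>[NH:4]=[CH2:7].C=[C:2]1C[CH:5]1[NH:3]C` the bonds to be made are C2-C5 and N3-H4, and the bonds to be broken are C7-C2 and N4-H4. The bonds that change in this step: a carbon-carbon bond forms, a hydrogen-nitrogen bond forms, a carbon-carbon bond breaks, a hydrogen-nitrogen bond breaks, a carbon-nitrogen single bond becomes a double bond and a carbon-nitrogen double bond becomes a single bond; the members of its class, steps that start from one molecule, drawn from two public data sets and recomputed here, share this pattern. In the steps of one class the same bonds change and the same ones share an atom; the members have at most 10 non-hydrogen atoms. The reactant is a single open-chain molecule with an amine at one end and an imine at the other. C2 is an alkene carbon: it carries a terminal methylene group by a double bond, and it is joined to C7 and to a linking methylene carbon. C7 is a methylene carbon that bears the primary amino group, whose nitrogen N4 holds H4 and one further hydrogen. The linking carbon leads to C5, an imine carbon with one hydrogen, double-bonded to N3, and N3 carries a methyl group. At the saddle point C2, C5, N3, H4, N4 and C7 make up a ring of six atoms. C7-N4 rises to a double bond, which gives methanimine as one product, with two hydrogens on C7 and one on N4. C5-N3 drops to a single bond. In the other product, C2-C5 closes a three-membered carbocycle of C2, C5 and the linking carbon, with an exocyclic double bond on C2. C5 bears the secondary amino group, in which N3 now holds the former H4 beside its methyl group. Measured from the minimum at the reactant end of the path, the two barriers share one level, B3LYP-D3(BJ)/def2-SVP in the gas phase, which also gave geometries and harmonic frequencies; in this class one molecule passes through the saddle point. To the electronic barrier is added the change in zero-point energy, the energy that a molecule's vibrations keep even at absolute zero. This step has an electronic barrier of 76.0 kcal/mol; with zero-point energy it stands at 72.8 kcal/mol: a correction of -3.2 kcal/mol. Counted over 39 of the class's steps, the correction has a median of -3.5 kcal/mol; the middle four fifths reach from -4.8 kcal/mol to -2.6 kcal/mol; the step told here lies inside that range. The rule to carry over: electronic barrier less 3.5 kcal/mol gives the barrier with zero-point energy, within 1.3 kcal/mol for at least four in five counted steps. On this step the rule predicts 72.5 kcal/mol, the calculation finds 72.8 kcal/mol, 0.3 kcal/mol away, inside the margin. With the geometries unchanged, a better level, ωB97M-V/def2-TZVP, gives this step an electronic barrier of 84.6 kcal/mol.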